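Question: which bonds of `C[N:2]([CH:9]=[O:1])[CH2:7][CH3:5]` change when it gives carbon monoxide, methane and an imine in one step, how far has each come at the saddle point, and how high is the barrier?

Read the drawn structures. N2 carries three groups: a methyl group that plays no part, the formyl group made of C9, H9 and O1, and an ethyl group whose methylene carbon C7 is bonded to N2 and whose methyl carbon is C5. The products are `[O+:1]#[C-:9]`, `[CH4:5]` and `C[N:2]=[CH2:7]`. Four bonds change as drawn. C5-H9 forms. C9-H9 breaks. C5-C7 breaks. N2-C9 breaks. In the imine C7-N2 rises to a double bond, and in carbon monoxide C9-O1 rises to a triple bond. The reacting atoms C5, C7, N2, C9 and H9 make a ring of five atoms at the transition state.

From the structures alone, the forecaster reasoned that the nitrogen lone pair strengthens the amide bond, so that this bond would resist cleavage. It thought that the saturated carbon-carbon bond would break with nothing to stabilise the methyl carbon, and that a ring of five atoms would be an awkward frame for moving a hydrogen. The forecaster judged that the new bonds of the products would pay back too late to help, so the barrier should be very high. The forecaster pictured the methyl carbon as needing to come almost loose before it could bind the hydrogen, so C5-C7 should be greatly stretched. It reasoned that the formyl carbon would keep its grip on the hydrogen for longer, so C9-H9 should be stretched only moderately.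

The data set of Grambow, Pattanaik and Green gives the saddle point and the energies at B97-D3/def2-mSVP: electronic energies in the gas phase, each side as the set optimised it, the molecules of a side together as one complex. Ours, at B3LYP-D3(BJ)/def2-SVP on the set's geometries, are the bond orders (Wiberg, IAO basis), the IAO charges and any energy named at that level. The set checked that the motion of the imaginary mode fits the bonds that change, and it reports no path followed down from the saddle point.

Now the geometry. The saddle point shows lengths of 1.46 Å for C5-H9 and 1.31 Å for C9-H9 and 2.60 Å for C5-C7 and 1.51 Å for N2-C9 at the transition state. For reference, the calculation gives C5-C7 at 1.53 Å in the reactant and C9-H9 at 1.11 Å. On the carbon-carbon length: the blind forecast of 2.15 Å for C5-C7 at the transition state was 0.45 Å too short. On the formyl carbon-hydrogen length: the forecast of 1.38 Å for C9-H9 was 0.07 Å too long, which counts as a hit.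

How far has each bond come? In bond order, C5-C7 has made 63% of its change in bond order, and C9-H9 has made 41% of its change in bond order. On these two bonds: the blind forecast that C5-C7 would be further along than C9-H9 at the transition state holds: at the transition state, C9-H9 is less advanced than C5-C7. For the new bond to hydrogen, C5-H9 has made 41% of its change in bond order at the transition state. For the amide bond, N2-C9 has made 25% of its change in bond order, and at the transition state, C5-C7 is further along than N2-C9. Over the whole set, the four forming and breaking bonds have made 42% of their change in bond order on average at the transition state, and this is a central transition state.

What does the methyl carbon carry while it sits between its two partners? The calculation gives a charge of -0.39 e on C5 in the reactant and a charge of -0.54 e on C5 at the transition state.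

Finally the energies. The calculation gives a barrier of 88.3 kcal/mol above the reactant. On this height: the blind forecast of 92.0 kcal/mol for the barrier was 3.7 kcal/mol too high. Between the two sides the calculation gives a reaction energy of 34.8 kcal/mol. For the way back it gives a 53.5 kcal/mol reverse barrier above the products' complex.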